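Notes to self on this pair, reading the structures first. In `CCC/[C:3](C)=[S+:6]/[O-:1]`, C3 carries a propyl group and a methyl group and is double-bonded to S6. S6 carries O1, with a formal plus on sulfur and a formal minus on oxygen. In `CC(C)[C:5]#[CH:8]`, C5 carries an isopropyl group and C8 carries only a hydrogen, with a triple bond between them. So the reacting ends are C3 and O1 on one side and C5 and C8 on the other, and S6 is the atom between C3 and O1.

The fork is a matter of orientation. Two bonds form on either path, and the product ring has five atoms: C3, S6, O1 and both alkyne carbons. On the path named substituted carbon at carbon, C3-C5 and O1-C8 form: `CCC/[C:3](C)=[S+:6]/[O-:1].CC(C)[C:5]#[CH:8]>>CCC[C@@:3]1(C)[S:6][O:1][CH:8]=[C:5]1C(C)C`. On the path named substituted carbon at oxygen, C3-C8 and O1-C5 form: `CCC/[C:3](C)=[S+:6]/[O-:1].CC(C)[C:5]#[CH:8]>>CCC[C@:3]1(C)[S:6][O:1][C:5](C(C)C)=[CH:8]1`. On both paths, C3-S6 drops to a single bond and C5-C8 drops to a double bond. C3 is a quaternary carbon in either product, with the propyl group, the methyl group, S6 and a ring carbon on it.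

The forecaster reasoned that placing C5 against C3 would force two branched groups close together. The forecaster thought that placing the bare C8 at C3 would leave the isopropyl group beside the small oxygen end. The forecaster argued that C3 would be the nucleophilic end of the dipole and O1 the electrophilic end, which is probably mistaken, as the nucleophilic end of a sulfine like this is usually the oxygen. From that premise it reasoned that C8 should take up electron density from C3 and that C5 should be the better donor toward O1, which is probably also mistaken, as the better donor in such an alkyne is usually the terminal carbon, C8. The forecaster judged that both effects would point the same way. The forecaster expected that the substituted carbon at oxygen path would have the lower barrier. The forecaster guessed the size of the gap as well.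

Before any energy, the convention: unless something else is named, an energy here is an electronic energy at ωB97M-V/def2-TZVP on geometries from B3LYP-D3(BJ)/def2-SVP in the gas phase, and a barrier is counted from the separated molecules. Now the two barriers: the blind forecast that the substituted carbon at oxygen path would have the lower barrier holds: the barrier in electronic energy above the separated molecules at ωB97M-V/def2-TZVP//B3LYP-D3(BJ)/def2-SVP in the gas phase on the substituted carbon at carbon path, 26.1 kcal/mol, is higher than that on the substituted carbon at oxygen path, 23.0 kcal/mol. The blind forecast of 2.5 kcal/mol for the gap by which the substituted carbon at oxygen path would lie below the other, both barriers taken in electronic energy above the separated molecules at ωB97M-V/def2-TZVP//B3LYP-D3(BJ)/def2-SVP in the gas phase, came out 0.6 kcal/mol too small, which counts as a hit. The calculation has it that the barrier in electronic energy above the separated molecules at ωB97M-V/def2-TZVP//B3LYP-D3(BJ)/def2-SVP in the gas phase of the substituted carbon at carbon path lies 3.1 kcal/mol above that of the substituted carbon at oxygen path. The substituted carbon at oxygen path is favoured over the substituted carbon at carbon path, of the paths computed. A second look at the barriers: the barrier in electronic energy above the separated molecules at B3LYP-D3(BJ)/def2-SVP in the gas phase on the substituted carbon at oxygen path, 13.0 kcal/mol, is lower than that on the substituted carbon at carbon path, 15.9 kcal/mol. On the product side, the reaction energy in electronic energy between the separate, relaxed molecules of the two sides at ωB97M-V/def2-TZVP//B3LYP-D3(BJ)/def2-SVP in the gas phase on the substituted carbon at carbon path, -45.3 kcal/mol, is higher than that on the substituted carbon at oxygen path, -50.0 kcal/mol.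

Now the saddle points themselves. In each, the reacting atoms form a ring of five atoms. For the numbers that come next, bond orders are Wiberg bond orders in the IAO basis and charges are IAO charges, at B3LYP-D3(BJ)/def2-SVP. One optimised structure shows lengths of 2.31 Å for C3-C5 and 2.05 Å for O1-C8 at the transition state of the substituted carbon at carbon path, and C3-C5 and O1-C8 are about equally far along at the transition state of the substituted carbon at carbon path. The other optimised structure shows lengths of 2.15 Å for C3-C8 and 2.29 Å for O1-C5 at the transition state of the substituted carbon at oxygen path. The transition state is early in both paths.

What do the charges on the reacting ends look like? The charge on C3 at the transition state of the substituted carbon at oxygen path, -0.09 e, and that at the transition state of the substituted carbon at carbon path, -0.10 e, are about the same. The alkyne carbons carry a charge of -0.10 e on C5 at the transition state of the substituted carbon at carbon path and a charge of -0.14 e on C8. In the other orientation they carry a charge of -0.27 e on C8 at the transition state of the substituted carbon at oxygen path and a charge of 0.06 e on C5. Then the oxygen end: the charge on O1 at the transition state of the substituted carbon at oxygen path, -0.74 e, is more negative than that at the transition state of the substituted carbon at carbon path, -0.69 e. Does the charge on O1 at the transition state go along with the barrier here?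

In this pair the lower barrier in electronic energy above the separated molecules at ωB97M-V/def2-TZVP//B3LYP-D3(BJ)/def2-SVP in the gas phase goes with the more negative charge on O1 at the transition state.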